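`CC(C)/[CH:7]=[S+:1]/[O-:6].Clc1cccc([CH:8]=[CH2:9])c1>>CC(C)[C@@H:7]1[S:1][O:6][CH2:9][C@H:8]1c1cccc(Cl)c1`

`CC(C)/[CH:7]=[S+:1]/[O-:6].CN(C)C(=O)[CH:8]=[CH2:9]>>CC(C)[C@@H:7]1[S:1][O:6][CH2:9][C@H:8]1C(=O)N(C)C`

Each of the two reactions drawn here, read from left to right, is a 1,3-dipolar cycloaddition of a sulfine (a thiocarbonyl oxide) to an alkene.

The single change between the two structures is the group on C8 of the alkene: the 3-chlorophenyl member has an aromatic ring there, with chlorine in the meta position relative to C8, and the dimethylcarbamoyl member has an amide group, bonded to C8 through its carbonyl carbon, with two methyl groups on its nitrogen. C8 gains a bond in the reaction, and the changed group stands directly on this reacting atom. The sulfine is the same in both members: S1 is double-bonded to C7 and singly bonded to O6, with a formal positive charge on S1 and a formal negative charge on O6, while C7 carries one hydrogen and an isopropyl group. Each alkene has a double bond between C8 and C9, and C9 is a methylene end. Two bonds form in each reaction, C7-C8 and O6-C9. The C7-S1 bond drops to a single bond, and the C8-C9 bond drops to a single bond. Each product is a neutral, saturated five-membered ring of S1, O6, C9, C8 and C7, in which sulfur is bonded to O6 and C7. The isopropyl group stays on C7, and the varied group stays on C8. Each product is drawn as one stereoisomer, with its configuration defined at C7 and C8.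

The energies in both media rest on the geometries optimised in the gas phase; electronic energy and the level B3LYP-D3(BJ)/def2-SVP hold for every barrier here; a gap is called only where it is larger than 1.0 kcal/mol; either member's barrier starts from the separated molecules. The members are compared by their exo transition states, and the endo ones are left out. The 3-chlorophenyl member comes to a barrier of 7.3 kcal/mol in the gas phase, the dimethylcarbamoyl member to one of 5.6 kcal/mol: the dimethylcarbamoyl member has the lower one, by 1.7 kcal/mol. In a conductor-like polarizable continuum model of acetonitrile one finds a barrier of 10.2 kcal/mol for the 3-chlorophenyl member and of 9.4 kcal/mol for the dimethylcarbamoyl member; with 0.8 kcal/mol between the two, the barriers are too close to call. The change from the gas phase to the conductor-like model of acetonitrile moves the 3-chlorophenyl member's barrier by +2.9 kcal/mol and the dimethylcarbamoyl member's by +3.8 kcal/mol; taken as the dimethylcarbamoyl member's barrier less the 3-chlorophenyl member's, the gap is -1.7 kcal/mol in the gas phase and -0.8 kcal/mol in the conductor-like model of acetonitrile, a move of 0.9 kcal/mol. For the 436 pairs counted in this class, which 356 reactions make up, the median size of a barrier's move is 2.2 kcal/mol, that of a gap's move 0.7 kcal/mol; 1.1 kcal/mol or less holds for eight of ten gaps; among the 297 pairs with a called gap in the gas phase the order is the same in the conductor-like model of acetonitrile for 252, the other way round for none and too close to call for 45; the count holds this pair too. Turning to a further pair of the class, carry the gap over from the gas phase to the conductor-like model of acetonitrile unchanged and allow 1.1 kcal/mol, which covers eight cases of ten; a barrier by itself moves by 2.2 kcal/mol in the median, at least twice as far as a gap (0.7 kcal/mol); these numbers are on the change of medium alone, not on how true the continuum model is. Worked on this pair: a move of 0.9 kcal/mol, within the 1.1 kcal/mol that eight of ten keep; the pair's order, called in the gas phase, comes too close to call in the conductor-like model of acetonitrile.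

How often such an estimate holds was counted on some computed cases of the class; for further cases it may hold less often.

Oxidised sulfur needs a larger basis than def2-SVP. With the geometries unchanged, a better level, ωB97M-V/def2-TZVP, gives gas-phase barriers of 18.7 kcal/mol for the 3-chlorophenyl member and 17.8 kcal/mol for the dimethylcarbamoyl member.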